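Student: How does the four-membered ring of `C[C@H:3]1[CH2:8][O:7][C:2]1=O` come apart into two molecules, and what happens to its bonds on the way?

Start with the bonds themselves. C3-C8 breaks and O7-C2 breaks. These are the two ring bonds that lie across from each other, so cutting them divides the ring into two pieces. With labels the reaction is `C[C@@H:3]1[C:2](=O)[O:7][CH2:8]1>>C[CH:3]=[C:2]=O.[O:7]=[CH2:8]`. C3 carries the methyl group and is joined to the carbonyl carbon C2. C2 is joined to the ring oxygen O7, O7 to the methylene carbon C8, and C8 closes the ring at C3. The two ring bonds that stay are C3-C2 and C8-O7. In the drawn products C3-C2 rises to a double bond, which gives `CC=C=O`, and C8-O7 rises to a double bond, which gives `C=O`. All four reacting atoms are ring atoms, so the transition state has a ring of four atoms as well.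

That leaves several things open which the drawing cannot tell us. Where on the path does the transition state lie? How far has each of the two breaking bonds come when the molecule gets there? Does the change run in one go or with a pause in between? And how high is the climb?

Two conventions are needed to read what comes next. For the bonds, by bond order is meant the Wiberg bond order in the IAO basis. For the energies, the level is B3LYP-D3(BJ)/def2-SVP in the gas phase and the energies are given in electronic energy, unless something else is named; a barrier is counted from the minimum at the reactant end of the path.

Now walk along the path from the ring toward the fragments. As for its shape, along the path the bonds change in one stage. To place each breaking bond on it, the calculation finds that C3-C8 reaches half of its change at 56% of the stretch of the path in which the bonds change, and that O7-C2 reaches half of its change at 59% of that stretch.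

Next look at the top of the path, and there at the two distances across the ring and at what is left of their bond orders. The calculation finds that at 66% of the stretch of the path in which the bonds change the electronic energy at B3LYP-D3(BJ)/def2-SVP in the gas phase is 56.5 kcal/mol above the minimum at the reactant end of the path, with C3-C8 at 2.30 Å (bond order 0.33), O7-C2 at 1.83 Å (0.40). This point is the saddle point itself: the transition state lies at 66% of the stretch of the path in which the bonds change. How do the two breaking bonds stand relative to each other there? According to the bond orders, C3-C8 and O7-C2 are about equally far along at the transition state. And for the position of the saddle point, judged by how far the bond changes have come, the transition state is late.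

So your question on the height of the climb can be taken up now. For the path's own level the calculation gives a barrier of 56.5 kcal/mol in electronic energy above the minimum at the reactant end of the path at B3LYP-D3(BJ)/def2-SVP in the gas phase. A single-point energy on the same geometries gives a barrier of 60.7 kcal/mol in electronic energy above the minimum at the reactant end of the path at ωB97M-V/def2-TZVP//B3LYP-D3(BJ)/def2-SVP in the gas phase.

Beyond the top, the thing to watch is whether anything still ties the two fragments to each other. Look once again at the same two distances and at their bond orders, now close to the product end of the stretch. There the calculation finds that at 96% of the stretch of the path in which the bonds change the electronic energy at B3LYP-D3(BJ)/def2-SVP in the gas phase is 46.1 kcal/mol above the minimum at the reactant end of the path, with C3-C8 at 2.60 Å (bond order 0.07), O7-C2 at 2.27 Å (0.07).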